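The bonds to make in `C1CC1[N+:7](=[CH2:6])[O-:3].C/[CH:5]=[N:2]/C>>C[C@@H:5]1[O:3][N:7](C2CC2)[CH2:6][N:2]1C` are C6-N2 and O3-C5, and the double bonds to give up are C6-N7 and N2-C5. As drawn, from left to right, this step is a 1,3-dipolar cycloaddition of a nitrone to an imine.

The nitrone `[CH2:6]=[N+:7]([O-:3])C1CC1` supplies a chain of three atoms: C6, N7 and O3. C6 is a methylene carbon with two hydrogens and a double bond to N7. N7 carries the formal positive charge, and its third substituent is a cyclopropyl group, a carbocycle of three atoms that stays untouched from start to finish. O3 hangs from N7 by a single bond and carries the formal negative charge.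

The imine `C/[CH:5]=[N:2]/C` supplies two atoms, C5 and N2, joined by a double bond. C5 bears one hydrogen and a methyl group. N2 bears a methyl group.

The pairing is set by the labels: the methylene carbon C6 bonds to the imine nitrogen N2, and the oxygen O3 bonds to the imine carbon C5. C6-N7 drops to a single bond. N2-C5 drops to a single bond. Every pair of atoms joined in the reactants is still joined in the product, so no bond breaks outright.

The product `C[C@@H:5]1[O:3][N:7](C2CC2)[CH2:6][N:2]1C` has a new ring of five atoms, running C5, O3, N7, C6, N2 and back to C5, and it carries no formal charges. C6 is now a methylene group between two nitrogens, O3 links N7 to C5, and C5, with its hydrogen and methyl group, is a stereocentre drawn with a defined configuration.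

Electronic energies in the gas phase, barriers from the separated molecules; both levels on geometries from B3LYP-D3(BJ)/def2-SVP. The barrier of this step: 7.1 kcal/mol at B3LYP-D3(BJ)/def2-SVP; 11.9 kcal/mol at B3LYP-D3(BJ)/def2-TZVP; the move, +4.8 kcal/mol. The 56 steps of its class computed alike show +5.1 kcal/mol in the median for that change, eight of ten between +4.1 kcal/mol and +6.5 kcal/mol: this step lies inside that span. The barrier at B3LYP-D3(BJ)/def2-SVP with the class's median added came within 1.4 kcal/mol of the barrier at B3LYP-D3(BJ)/def2-TZVP in eight of ten or more of these steps: allow for as much on a next step of the class. This step's own sum, 12.2 kcal/mol, misses its barrier at B3LYP-D3(BJ)/def2-TZVP by 0.3 kcal/mol: within the allowance; taken as it is, the barrier at B3LYP-D3(BJ)/def2-SVP misses that at B3LYP-D3(BJ)/def2-TZVP by 4.8 kcal/mol; this step is itself among the 56 steps counted.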